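`C[CH:9]=[N+:5]=[N-:6].C/[CH:8]=[N:2]/C`

Each reacting carbon carries a methyl group and a hydrogen: C9 in the diazo compound, C8 in the imine, whose nitrogen N2 carries a second methyl group. The step as drawn is `C[CH:9]=[N+:5]=[N-:6].C/[CH:8]=[N:2]/C>>C[C@@H:9]1[N:5]=[N:6][N:2](C)[C@H:8]1C`. The step drawn here, read from left to right, is a 1,3-dipolar cycloaddition of a diazo compound to an imine. In `C[CH:9]=[N+:5]=[N-:6]`, C9 is doubly bonded to N5, which bears the formal positive charge, and N6 at the end of the chain bears the formal negative charge. In `C/[CH:8]=[N:2]/C`, C8 is doubly bonded to N2. Two bonds form: C9-C8 joins the two carbons, and N6-N2 joins the end nitrogen of the diazo unit to the imine nitrogen. C9-N5 drops to a single bond, and so does C8-N2. The product holds a new, uncharged five-membered ring, with stereocentres at C9 and C8 and three single bonds at N2. Gas phase, electronic energies, barriers from the separated molecules; the geometries come from B3LYP-D3(BJ)/def2-SVP. This step's barrier is 15.8 kcal/mol at B3LYP-D3(BJ)/def2-SVP and 18.0 kcal/mol at B3LYP-D3(BJ)/def2-TZVP: it moves by +2.2 kcal/mol. Over 67 steps of the class, computed alike, that change has a median of +3.3 kcal/mol; its middle eight tenths run from +2.3 kcal/mol to +4.8 kcal/mol: this step lies under the lower end of that span. For a next step computed alike expect the barrier at B3LYP-D3(BJ)/def2-TZVP within 1.5 kcal/mol of its barrier at B3LYP-D3(BJ)/def2-SVP plus the class's median: of the steps counted, eight of ten or more bear that out. With nothing added this step's barriers at B3LYP-D3(BJ)/def2-SVP and at B3LYP-D3(BJ)/def2-TZVP lie 2.2 kcal/mol apart; once the median is added the distance is 1.1 kcal/mol (the sum: 19.1 kcal/mol): within the allowance; the allowance is the greater distance from the median to an end of the span, so a step past the end nearer the median may still lie within it. This step is itself among the 67 steps counted.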